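Which groups sit on or next to the reacting atoms in `Fc1cccc([N:5]=[N+:4]=[N-:8])c1.C[C:2]1=[CH:7]C1>>C[C@@:2]12C[C@@H:7]1[N:5](c1cccc(F)c1)[N:4]=[N:8]2`? The step drawn here, read from left to right, is a 1,3-dipolar cycloaddition of an azide to an alkene.

On the azide, N5 carries a phenyl ring, and that ring has a fluorine meta to N5. N4 is the central nitrogen, with the formal plus charge. N8 is the terminal nitrogen, with the formal minus charge and no substituent. On the alkene, C2 carries a methyl group and C7 carries a hydrogen. A double bond joins C2 and C7, and one methylene carbon bridges them, so the alkene stands in a three-membered ring: the molecule is a cyclopropene.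

Which bonds join the two molecules? Two bonds form. N5-C7 is a new bond between the nitrogen with the phenyl ring and the carbon with the hydrogen. N8-C2 is a new bond between the terminal nitrogen and the carbon with the methyl group.

What becomes of the bonds already present? C7-C2 drops to a single bond, and N5-N4 drops to a single bond. The N8-N4 bond is drawn double on both sides of the arrow. The formal charges on N4 and N8 are absent from the product as drawn, and no bond is drawn as breaking.

What is new in the product? A ring closes through C2, C7, N5, N4 and N8, and it shares the C7-C2 bond with the three-membered ring. C2 now bears N8 beside its methyl group, C7 bears N5 beside its hydrogen, and both carbons are drawn as stereocentres.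

Barriers from the separated molecules, in electronic energy, in the gas phase, on geometries optimised at B3LYP-D3(BJ)/def2-SVP.

The barrier of this step: 9.8 kcal/mol at B3LYP-D3(BJ)/def2-SVP; 12.9 kcal/mol at B3LYP-D3(BJ)/def2-TZVP; the move, +3.1 kcal/mol. Of its class 443 steps are computed alike: for them that move has a median of +4.2 kcal/mol, and eight of ten lie between +3.4 kcal/mol and +5.3 kcal/mol: this step lies under the lower end of that span. A next step of this class computed alike: its barrier at B3LYP-D3(BJ)/def2-SVP plus the class's median, give or take 1.1 kcal/mol, is what to expect at B3LYP-D3(BJ)/def2-TZVP: it held in eight of ten or more of these steps. This step's own sum, 14.0 kcal/mol, misses its barrier at B3LYP-D3(BJ)/def2-TZVP by 1.1 kcal/mol: within the allowance.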